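`CCC(=O)/[CH:7]=[CH:6]\C.C[C:5](=[O:1])[O:8][OH:3]`

Look at the two molecules as drawn, class, and start with the reacting atoms. The alkene carbons are C6 and C7: C6 carries a methyl group, and C7 carries a carbonyl group that also bears an ethyl group. In the other molecule, C5 carries a methyl group and a doubly bonded O1, and it is joined to O8, which is bonded to O3, which carries H3. Here is the step:

`CCC(=O)/[CH:7]=[CH:6]\C.C[C:5](=[O:1])[O:8][OH:3]>>CCC(=O)[C@@H:7]1[C@H:6](C)[O:3]1.C[C:5]([OH:1])=[O:8]`

The step drawn here, read from left to right, is an epoxidation of an alkene by a peracid (the Prilezhaev reaction).

What has to change? O3 ends up bonded to both alkene carbons, so C6-O3 and C7-O3 form, and the product has a three-membered ring. O3-O8 breaks. O3-H3 breaks and H3-O1 forms. C6-C7 drops to a single bond, as does C5-O1, and O8-C5 rises to a double bond.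

The saddle point and the minima on both sides were optimised at B3LYP-D3(BJ)/def2-SVP, and every other level in this case is a single point on those structures. The saddle point is s-cis: the oxygen of the non-reacting carbonyl group on C7 lies on the same side of its bond to C7 as the double bond C6-C7. So what will you ask? How high is the barrier, and how far does that number differ from level to level?

The setting, unless another is named: electronic energy, B3LYP-D3(BJ)/def2-SVP, the gas phase, with a barrier measured from the separated molecules. The level of the geometry itself gives a 13.3 kcal/mol barrier in electronic energy above the separated molecules at B3LYP-D3(BJ)/def2-SVP in the gas phase. Now take the other levels one at a time. The first single point gives a 28.7 kcal/mol barrier in electronic energy above the separated molecules at M06-2X/def2-TZVP//B3LYP-D3(BJ)/def2-SVP in the gas phase. Keep the basis set, take another functional, and you have a 24.4 kcal/mol barrier in electronic energy above the separated molecules at ωB97M-V/def2-TZVP//B3LYP-D3(BJ)/def2-SVP in the gas phase. The last level has a functional and a basis set of its own, and there you read a 21.7 kcal/mol barrier in electronic energy above the separated molecules at ωB97X-D/6-311+G(d,p)//B3LYP-D3(BJ)/def2-SVP in the gas phase.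

And the two ends of the step? The level of the geometry has a reaction energy of -46.0 kcal/mol in electronic energy between the separate, relaxed molecules of the two sides at B3LYP-D3(BJ)/def2-SVP in the gas phase. The first single point has a reaction energy of -52.8 kcal/mol in electronic energy between the separate, relaxed molecules of the two sides at M06-2X/def2-TZVP//B3LYP-D3(BJ)/def2-SVP in the gas phase. With the second you find a reaction energy of -49.5 kcal/mol in electronic energy between the separate, relaxed molecules of the two sides at ωB97M-V/def2-TZVP//B3LYP-D3(BJ)/def2-SVP in the gas phase. The third gives you a reaction energy of -52.1 kcal/mol in electronic energy between the separate, relaxed molecules of the two sides at ωB97X-D/6-311+G(d,p)//B3LYP-D3(BJ)/def2-SVP in the gas phase.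

Now set each barrier beside the one from the geometry's own level. How far apart are they? From B3LYP-D3(BJ)/def2-SVP to M06-2X/def2-TZVP//B3LYP-D3(BJ)/def2-SVP the barrier, counted from the separated molecules, rises by 15.4 kcal/mol; both barriers are in electronic energy in the gas phase. For the second level, from B3LYP-D3(BJ)/def2-SVP to ωB97M-V/def2-TZVP//B3LYP-D3(BJ)/def2-SVP the barrier, counted from the separated molecules, rises by 11.1 kcal/mol; both barriers are in electronic energy in the gas phase. And for the third, from B3LYP-D3(BJ)/def2-SVP to ωB97X-D/6-311+G(d,p)//B3LYP-D3(BJ)/def2-SVP the barrier, counted from the separated molecules, rises by 8.4 kcal/mol; both barriers are in electronic energy in the gas phase.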